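`[H]/N=[C:6](/[C:1](N)=[O:4])[C:7](C)=O`

Four atoms make up the ring at the saddle point, C1, C6, C7 and O4, and the step is drawn as `[H]/N=[C:6](/[C:1](N)=[O:4])[C:7](C)=O>>C[C:7](=O)[O:4][C:1](N)=[C:6]=N`. The bonds that change in this step: a carbon-oxygen bond forms, a carbon-carbon bond breaks, a carbon-carbon single bond becomes a double bond and a carbon-oxygen double bond becomes a single bond; the members of its class, steps that start from one molecule, drawn from two public data sets and recomputed here, share this pattern. The sorting looks at the changing bonds and at which of them share an atom, at nothing beyond in the molecule; the members hold up to 10 non-hydrogen atoms.

The reactant is an open-chain molecule built around C6. That carbon has a double bond to an imine nitrogen bearing one hydrogen, and single bonds to the amide carbon C1 and the ketone carbon C7. C1 holds an amino group and its carbonyl oxygen O4, and C7 holds a methyl group and a carbonyl oxygen of its own. In the drawing, O4 and C7 are three bonds apart, by way of C1 and C6. In this step the C7-O4 bond forms and the C6-C7 bond breaks, which hands the acetyl unit from carbon to oxygen. C1-O4 drops to a single bond, and C1-C6 rises to a double bond. The product has a new ester link, with O4 joining C1 to C7, and a new run of two adjacent double bonds from C1 through C6 to the nitrogen. C1 now bears the amino group and the ester oxygen O4, and C6 bears only its two double bonds.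

The two barriers are taken from the minimum at the reactant end of the path; one level serves throughout, B3LYP-D3(BJ)/def2-SVP in the gas phase, for geometries and harmonic frequencies too; in this class one molecule passes through the saddle point. No vibration is ever at rest; what all of them keep at absolute zero is the zero-point energy, and its change enters the barrier. In electronic energy the barrier is 64.4 kcal/mol, with zero-point energy 62.4 kcal/mol: this step's correction comes to -2.0 kcal/mol. -2.4 kcal/mol is the median correction over 244 of the class's steps, and -3.3 kcal/mol to -1.3 kcal/mol holds four in five of them; the step told here lies inside that range. The rule to carry over: electronic barrier less 2.4 kcal/mol gives the barrier with zero-point energy, within 1.1 kcal/mol for at least four in five counted steps. On this step the rule predicts 62.0 kcal/mol, the calculation finds 62.4 kcal/mol, 0.4 kcal/mol away, inside the margin.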